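In `O=C(C(F)(F)F)[C:8]1=[CH:3][CH:4]=[CH:5][C@@H:1]1[SiH3:7]>>O=C(C(F)(F)F)[C@@:8]1([SiH3:7])[CH:3]=[CH:4][CH:5]=[CH:1]1`, the five-membered carbon ring on the left carries its silyl group, Si7, on C1, which also bears a hydrogen. The neighbouring ring atom C8 carries a carbonyl group with a trifluoromethyl group on it. C8 is drawn double to C3, and C4 is drawn double to C5. On the right, C8 bears both the silyl group and the carbonyl group, and C1 keeps its hydrogen.

Which bonds have to change? Si7-C8 forms and Si7-C1 breaks. In the ring, C1-C5 and C3-C4 each rise to a double bond, while C8-C3 and C4-C5 each drop to a single bond.

The step drawn here, read from left to right, is a [1,5]-sigmatropic shift of a silyl group around a cyclopentadiene ring.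

Does silicon stop anywhere on its way from C1 to C8? The path runs in one stage.

How close does silicon stand to each carbon at the saddle point? The path starts with Si7-C1 at 1.93 Å at the reactant end of the path and finishes with Si7-C8 at 1.96 Å at the product end of the path. The saddle point, with a single imaginary frequency of 317i cm-1, has lengths of 2.15 Å for Si7-C8 and 2.21 Å for Si7-C1 at the transition state.

How far have the bonds come there? Here by bond order is meant the Wiberg bond order in the IAO basis, by charge the IAO charge, at B3LYP-D3(BJ)/def2-SVP. The structure has Si7-C8 with a bond order of 0.42 at the transition state and Si7-C1 with a bond order of 0.36. Put as progress, the two forming and breaking bonds have made 57% of their change in bond order on average. Where does that place the saddle point between the two ends? The transition state is central.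

And the ring? One pair of its bonds shows C1-C5 with a bond order of 1.43 at the transition state and C3-C4 with a bond order of 1.53. The other pair shows C8-C3 with a bond order of 1.23 and C4-C5 with a bond order of 1.36.

What happens to the charge on the two carbons that share silicon? The path begins with a charge of -0.35 e on C1 at the reactant end of the path and a charge of -0.08 e on C8. The saddle point carries a charge of -0.22 e on C1 at the transition state and a charge of -0.18 e on C8.

Now the energies. The setting, unless another is named: electronic energy, ωB97X-D/def2-TZVP//B3LYP-D3(BJ)/def2-SVP, the gas phase, with a barrier measured from the reactant at its lowest located minimum.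

How high is the climb to this saddle point? The calculation finds a 16.3 kcal/mol barrier at ωB97X-D/def2-TZVP//B3LYP-D3(BJ)/def2-SVP in the gas phase, in electronic energy, above the reactant at its lowest located minimum.

Where does the step end? Its product lies at a reaction energy of 7.6 kcal/mol at ωB97X-D/def2-TZVP//B3LYP-D3(BJ)/def2-SVP in the gas phase, in electronic energy, between the reactant and the product, each at its lowest located minimum.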